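The bonds we have to account for stand in `CC(=O)O[C@H:5]1[S:9][CH:4]=[C:1]1C>>CC(=O)O/[CH:5]=[C:1](\C)[CH:4]=[S:9]`. Let us read the left side slowly. C1, C4, S9 and C5 make a four-membered ring, C5 carries the acetoxy group and a hydrogen, C1 carries the methyl group, and C4 and C1 share the ring's double bond. On the right side the ring is gone, and a chain runs from C5 through C1 and C4 to S9. So S9-C5 breaks, and no new pair of atoms is joined anywhere. The other three ring bonds stay in place and change their drawn order: S9-C4 rises to a double bond, C1-C5 rises to a double bond, and C4-C1 drops to a single bond.

The step drawn here, read from left to right, is a four-electron ring opening of a 2H-thiete.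

We have three questions on the board. How high is the barrier to this step? Where does the product lie relative to the reactant? And what are these two numbers at the other levels we have to hand?

Here the level is B3LYP-D3(BJ)/def2-SVP in the gas phase, energies are told in electronic energy and a barrier is measured from the reactant at its lowest located minimum, save where something else is named. The saddle point and the minima on both sides are optimised at B3LYP-D3(BJ)/def2-SVP, and each other level below is a single point on those structures. For the climb to the saddle point, the calculation gives a barrier that comes to 15.5 kcal/mol in electronic energy above the reactant at its lowest located minimum at B3LYP-D3(BJ)/def2-SVP in the gas phase. The step as a whole comes with a -13.4 kcal/mol reaction energy in electronic energy between the reactant and the product, each at its lowest located minimum at B3LYP-D3(BJ)/def2-SVP in the gas phase.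

Now we hold the structures and change the level. Our next line on the board is a barrier that comes to 21.0 kcal/mol in electronic energy above the reactant at its lowest located minimum at M06-2X/6-311+G(d,p)//B3LYP-D3(BJ)/def2-SVP in the gas phase. Beside it we write a -8.8 kcal/mol reaction energy in electronic energy between the reactant and the product, each at its lowest located minimum at M06-2X/6-311+G(d,p)//B3LYP-D3(BJ)/def2-SVP in the gas phase. From B3LYP-D3(BJ)/def2-SVP to M06-2X/6-311+G(d,p)//B3LYP-D3(BJ)/def2-SVP the barrier, counted from the reactant at its lowest located minimum, rises by 5.5 kcal/mol; both barriers are in electronic energy in the gas phase.

We keep the basis set of that line and change the functional. Here we write down a barrier that comes to 21.0 kcal/mol in electronic energy above the reactant at its lowest located minimum at ωB97X-D/6-311+G(d,p)//B3LYP-D3(BJ)/def2-SVP in the gas phase. The step as a whole now carries a -7.8 kcal/mol reaction energy in electronic energy between the reactant and the product, each at its lowest located minimum at ωB97X-D/6-311+G(d,p)//B3LYP-D3(BJ)/def2-SVP in the gas phase. From B3LYP-D3(BJ)/def2-SVP to ωB97X-D/6-311+G(d,p)//B3LYP-D3(BJ)/def2-SVP the barrier, counted from the reactant at its lowest located minimum, rises by 5.5 kcal/mol; both barriers are in electronic energy in the gas phase.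

One line remains, with a functional and a basis set of its own. On the board goes a barrier that comes to 22.2 kcal/mol in electronic energy above the reactant at its lowest located minimum at ωB97M-V/def2-TZVP//B3LYP-D3(BJ)/def2-SVP in the gas phase. Next to it stands a -6.0 kcal/mol reaction energy in electronic energy between the reactant and the product, each at its lowest located minimum at ωB97M-V/def2-TZVP//B3LYP-D3(BJ)/def2-SVP in the gas phase. From B3LYP-D3(BJ)/def2-SVP to ωB97M-V/def2-TZVP//B3LYP-D3(BJ)/def2-SVP the barrier, counted from the reactant at its lowest located minimum, rises by 6.7 kcal/mol; both barriers are in electronic energy in the gas phase.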